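`CC[S@@:6]([S:4][CH2:8]C)=[O:7]`

What happens to the atoms in this step, and how far apart do its two reaction energies lie?

Start with the ring of five reacting atoms at the transition state: H8, C8, S4, S6 and O7, all but the hydrogen labelled in `CC[S@@:6]([S:4][CH2:8]C)=[O:7]>>C[CH:8]=[S:4].CC[S:6][OH:7]`. The step drawn here, read from left to right, is a syn elimination of a thiosulfinate over five centres, giving a thiocarbonyl compound and a sulfenic acid. The reactant, `C[CH2:8][S:4][S@@:6](=[O:7])CC`, is a single molecule in which the two sulfur atoms S4 and S6 are joined to each other. S6 carries O7, drawn with a double bond, and an ethyl group, and it is a stereocentre as drawn. S4 carries the other ethyl group through C8, its methylene carbon, and H8 is one of the two hydrogens on C8, which also bears a methyl group. The product side has two molecules: `C[CH:8]=[S:4]`, the thiocarbonyl compound, holds C8 and S4, and `CC[S:6][OH:7]`, the sulfenic acid, holds S6, O7 and H8. H8-O7 is the new bond. H8-C8 breaks, and S4-S6 breaks as well. C8-S4 rises to a double bond, and S6-O7 drops to a single bond.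

The level is B3LYP-D3(BJ)/def2-SVP in the gas phase, for geometries and harmonic frequencies too; in this class one molecule becomes two; for both reaction energies the reactant side's energy is taken off the product side's: a difference between the separate, relaxed molecules of the two sides; free energies are for ideal gases at 298.15 K, each species at 1 atm. This step has an electronic reaction energy of 16.4 kcal/mol; in free energy it stands at 2.4 kcal/mol: a correction of -14.0 kcal/mol. -12.0 kcal/mol is the entropy term by itself: splitting one molecule into two trades vibration for translation and rotation; the rest of the correction, -2.0 kcal/mol, is zero-point energy and thermal enthalpy. For the 8,144 computed steps of whatever class in which one molecule becomes two, the largest with 24 non-hydrogen atoms, the correction has a median of -15.1 kcal/mol, and four in five lie between -17.1 kcal/mol and -13.3 kcal/mol; so a step of no known class is estimated by its electronic reaction energy less 15.1 kcal/mol, with 2.0 kcal/mol as the margin. That margin comes from the steps counted, most of which lose a small molecule, and does not hold for every class: many steps that split a molecule take off about 18 kcal/mol. For the 83 steps counted in this class alone the correction has a median of -14.2 kcal/mol and spans -15.4 kcal/mol to -13.5 kcal/mol in four cases of five; the step told here stands inside that range. With the class known, take 14.2 kcal/mol off a further step's electronic reaction energy to get the one in free energy, with a margin of 1.2 kcal/mol, that range's farthest reach from its median; it is the correction's spread that the margin measures: how accurate the reaction energy is at this level is another matter. Here the rule by the count of molecules yields 1.3 kcal/mol and the calculation 2.4 kcal/mol: a gap of 1.1 kcal/mol, inside that rule's margin of 2.0 kcal/mol. With the class known, 16.4 kcal/mol less 14.2 kcal/mol comes to 2.2 kcal/mol, which leaves 0.2 kcal/mol to the computed 2.4 kcal/mol, inside the class's margin of 1.2 kcal/mol; here the class's rule comes nearer.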